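`Fc1cccc([C:1]2=[CH:6][CH:7]=[CH:9][C@@H:5]2[SiH3:4])c1>>Fc1cccc([C@@:1]2([SiH3:4])[CH:6]=[CH:7][CH:9]=[CH:5]2)c1`

`F[C:1]1=[CH:6][CH:7]=[CH:9][C@H:5]1[SiH3:4]>>F[C@:1]1([SiH3:4])[CH:6]=[CH:7][CH:9]=[CH:5]1`

Read from left to right, both reactions drawn here are of one class: each is a [1,5]-sigmatropic shift of a silyl group around a cyclopentadiene ring.

A single substituent separates the two reactants: C1 bears a 3-fluorophenyl group in the 3-fluorophenyl member and a fluorine atom in the fluoro member. Each reactant is a cyclopentadiene, a five-membered carbon ring with two double bonds. Around the ring the atoms run C1, C6, C7, C9, C5, and the drawn double bonds are C1-C6 and C7-C9. C5 is the saturated ring carbon; it bears one hydrogen and the silyl group, whose silicon is Si4. In both members Si4-C1 forms and Si4-C5 breaks, so the silyl group passes between two neighbouring ring atoms. In the same step C1-C6 and C7-C9 drop to single bonds, while C6-C7 and C5-C9 rise to double bonds. The varied group stands directly on C1, an atom that takes up a new bond, and next to C5, which gives up its bond to silicon. In the 3-fluorophenyl member, the fluorine sits meta to the aryl carbon joined to C1. Each product is again a cyclopentadiene: its saturated ring carbon is C1, bearing the silyl group and the varied group, and C5 is now a double-bond carbon with one hydrogen.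

One set of geometries, from B3LYP-D3(BJ)/def2-SVP, serves both kinds of energy, and the harmonic frequencies come from there too; no lower barrier is named where the two lie within 1.0 kcal/mol; the numbers compared are barriers at B3LYP-D3(BJ)/def2-SVP in the gas phase; the zero of both barriers is the reactant at its lowest located minimum; a free energy here means 298.15 K and an ideal gas at 1 atm for every molecule.

In electronic energy the calculation gives 17.1 kcal/mol for the 3-fluorophenyl member and 19.8 kcal/mol for the fluoro member: the two lie 2.7 kcal/mol apart, and the 3-fluorophenyl member has the lower barrier.

In free energy, the 3-fluorophenyl member has a barrier of 17.3 kcal/mol and the fluoro member one of 20.1 kcal/mol; the gap is 2.8 kcal/mol, and the lower barrier is the 3-fluorophenyl member's.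

From electronic energy to free energy the 3-fluorophenyl member's barrier moves by +0.2 kcal/mol and the fluoro member's by +0.3 kcal/mol; the gap between the two, counted as the fluoro member's barrier less the 3-fluorophenyl member's, changes from +2.7 kcal/mol to +2.8 kcal/mol, by 0.1 kcal/mol.

Taking the counted pairs of the class together, 132 pairs of 107 reactions, the sizes of the moves have these medians: 0.5 kcal/mol for a barrier, 0.3 kcal/mol for a gap; for eight of ten gaps the move is 0.6 kcal/mol or less; of the 98 pairs whose gap is called in electronic energy, the order is kept in free energy by 93, turned round by none and too close to call for 5; this pair is among those counted.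

When a further pair of the class is taken up, the gap in free energy is estimated as the gap in electronic energy, plus or minus 0.6 kcal/mol in eight cases of ten; a barrier by itself moves by 0.5 kcal/mol in the median, more than a gap (0.3 kcal/mol) but less than twice as far; these numbers leave aside how near the harmonic treatment comes to the truth.

With 0.1 kcal/mol, the move of this pair's gap lies within the 0.6 kcal/mol that eight of ten keep; and the order stands: the lower barrier is the 3-fluorophenyl member's in electronic energy and in free energy.

How often such an estimate holds was counted on some computed cases of the class; for further cases it may hold less often.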